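Start with what sits on the reacting atoms in this reaction: `[CH2:4]=[S+:5][O-:9].O=C/[CH:1]=[CH:2]/C(F)(F)F>>O=C[C@H:1]1[O:9][S:5][CH2:4][C@@H:2]1C(F)(F)F`. In `O=C/[CH:1]=[CH:2]/C(F)(F)F`, C1 carries a formyl group and C2 carries a trifluoromethyl group, each alongside one hydrogen, and the two groups stand trans across the C2-C1 double bond. In `[CH2:4]=[S+:5][O-:9]`, C4 is a methylene end with two hydrogens, doubly bonded to S5, and S5 holds O9, with a formal positive charge on S5 and a formal negative charge on O9. As drawn, from left to right, this step is a 1,3-dipolar cycloaddition of a sulfine (a thiocarbonyl oxide) to an alkene.

Which end of the sulfine meets which carbon of the alkene? Read the labels and you have it: C4 meets C2, and O9 meets C1. So the C4-C2 bond forms and the O9-C1 bond forms, and these are the two new bonds of the step. What becomes of the double bonds that you see in the two reactants? C4-S5 drops to a single bond, and C2-C1 drops to a single bond. The formyl group and the trifluoromethyl group appear unchanged on both sides of the arrow.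

And what is new in the product, `O=C[C@H:1]1[O:9][S:5][CH2:4][C@@H:2]1C(F)(F)F`? You now have a five-membered ring holding one sulfur, one oxygen and three carbons, and the formal charges are gone. C1 now bears O9 beside its formyl group and its hydrogen, C2 now bears C4 beside its trifluoromethyl group and its hydrogen, and both carbons are drawn as stereocentres.

On geometries from B3LYP-D3(BJ)/def2-SVP throughout: electronic energies in the gas phase, with barriers from the separated molecules. 10.5 kcal/mol at B3LYP/def2-SVP, 2.3 kcal/mol at B3LYP-D3(BJ)/def2-SVP: this step's barrier moves by -8.2 kcal/mol between the two. Among the 423 steps of its class computed alike the median move is -10.3 kcal/mol; between -12.4 kcal/mol and -8.1 kcal/mol lie eight of ten: this step lies inside that span. The barrier at B3LYP/def2-SVP with the class's median added came within 2.2 kcal/mol of the barrier at B3LYP-D3(BJ)/def2-SVP in eight of ten or more of these steps: allow for as much on a next step of the class. For this step too the sum came within the allowance: 0.2 kcal/mol, 2.1 kcal/mol from its barrier at B3LYP-D3(BJ)/def2-SVP. The def2-SVP basis is too small for the bonds of oxidised sulfur. On the same geometries the more reliable ωB97M-V/def2-TZVP gives this step a barrier of 14.8 kcal/mol.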